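`O=[c:8]1[o:7][c:3](-c2ccc(C3CCC3)cc2)[n:9][s:1]1`

C3 carries a phenyl ring with a cyclobutyl group at its para position, and C8 carries a doubly bonded oxygen outside the ring, in the step `O=[c:8]1[o:7][c:3](-c2ccc(C3CCC3)cc2)[n:9][s:1]1>>O=[C:8]=[O:7].c1cc([C:3]#[N+:9][S-:1])ccc1C1CCC1`. The step drawn here, read from left to right, is a loss of carbon dioxide from a 1,3,4-oxathiazol-2-one to a nitrile sulfide.

What is the molecule on the left? In `O=[c:8]1[o:7][c:3](-c2ccc(C3CCC3)cc2)[n:9][s:1]1`, a five-membered ring runs through S1, C8, O7, C3 and N9 in that order, and N9 closes the ring back onto S1. The cyclobutyl group is a four-membered ring of carbon atoms, joined through one of them to the phenyl ring. This side bears no formal charge.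

What stands on the right? There are two separate molecules. One is carbon dioxide, `O=[C:8]=[O:7]`, in which C8 holds O7 and the oxygen that it carried in the ring compound. The other is the nitrile sulfide `[S-:1][N+:9]#[C:3]c1ccc(C2CCC2)cc1`, an open chain of C3, N9 and S1, with a formal positive charge on N9 and a formal negative charge on S1.

Which bonds are gone, and which are new? Two bonds break: C3-O7 and S1-C8. No new bond joins two atoms that are apart on the left.

Which of the remaining bonds are drawn differently? C8-O7 rises to a double bond. C3-N9, a double bond in the ring, is drawn as a triple bond in the nitrile sulfide.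

What does each reacting atom hold on the right? C3 holds N9 and the phenyl ring, and S1 holds N9 alone.

Only the level of the energy changes: the geometries are those of B3LYP-D3(BJ)/def2-SVP; reaction energies are differences between the separate, relaxed molecules of the two sides; the comparison is of electronic energies in the gas phase.

For this step the calculation gives a reaction energy of 14.5 kcal/mol at B3LYP-D3(BJ)/def2-SVP and of 21.7 kcal/mol at ωB97M-V/def2-TZVP; the shift is +7.2 kcal/mol.

Over 261 counted steps of this class, the shift has its median at +7.5 kcal/mol; +6.1 kcal/mol to +9.0 kcal/mol holds eight of ten; this step, one of those counted, lies inside that span.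

On a further step of the class, add 7.5 kcal/mol to the value at B3LYP-D3(BJ)/def2-SVP, and the result estimates its reaction energy at ωB97M-V/def2-TZVP, give or take 1.5 kcal/mol (how far the span above reaches from its median); the margin tells how well the one level can stand in for the other in this class, not how accurate either is.

For this step the rule yields 14.5 kcal/mol plus 7.5 kcal/mol, that is 22.0 kcal/mol, against 21.7 kcal/mol at ωB97M-V/def2-TZVP, a gap of 0.3 kcal/mol, inside the margin.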